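In `C[CH2:7][N:9]1C[C@H:1]1CO>>C[CH-:7][N+:9]1=[C:1](CO)C1.[H][H]` the bonds that have to be made and broken are these: H7-H1 forms, C7-H7 breaks and C1-H1 breaks. A class here gathers steps in which the same bonds change; in this step a hydrogen-hydrogen bond forms, two carbon-hydrogen bonds break and a carbon-nitrogen single bond becomes a double bond; its fellow members are steps that start from one molecule, from two public data sets, recomputed here. In the steps of one class the same bonds change and the same ones share an atom; the members have at most 7 non-hydrogen atoms.

The starting molecule is an aziridine: a three-membered ring of N9, C1 and one methylene carbon, with no formal charge on any atom. N9 carries an ethyl group. C7 is the carbon of that ethyl group bonded to N9; it also bears a methyl group and two hydrogens, one of them H7. C1 is a ring carbon and a stereocentre as drawn. It bears H1 and a hydroxymethyl group, and is bonded to N9 and to the ring methylene. The two carbons that give up hydrogen are both neighbours of N9, C7 outside the ring and C1 inside it. H7 and H1 therefore start on different carbons, with N9 between them, and the new H7-H1 bond makes a separate molecule of hydrogen. New in the organic product, as drawn, are a double bond from N9 to C1, a positive charge on N9 and a negative charge on C7. The two formal charges stand on neighbouring atoms and balance. C1 now bears no hydrogen and C7 bears one.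

One level throughout, B3LYP-D3(BJ)/def2-SVP, geometries and harmonic frequencies included; 298.15 K, an ideal gas at 1 atm; in this class one molecule passes through the saddle point; each barrier is taken from the minimum at the reactant end of the path. The Gibbs free energy of activation is the electronic barrier plus the changes in zero-point energy and thermal enthalpy, plus the entropy term, which is minus the temperature times the change in entropy. A correction of -6.7 kcal/mol leads from this step's barrier of 82.4 kcal/mol in electronic energy to 75.7 kcal/mol in free energy. A lone molecule gives up neither its translation nor much of its rotation on the way up, so the entropy term stays small: -0.6 kcal/mol. 40 of this class's steps give a median correction of -5.8 kcal/mol; their middle four fifths span -6.7 kcal/mol to -4.6 kcal/mol; the step told here lies at the lower end of that range. The rule to carry over: electronic barrier less 5.8 kcal/mol gives the barrier in free energy, within 1.2 kcal/mol for at least four in five counted steps. Here: 76.6 kcal/mol with the median correction, 75.7 kcal/mol by the calculation: 0.9 kcal/mol apart, inside the margin. On the same geometries the more reliable ωB97M-V/def2-TZVP gives this step an electronic barrier of 90.4 kcal/mol.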